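In `COc1cccc([C@@H:3]([CH:5]=[CH2:7])[O:4][C:8]#[N:2])c1` the carbon C3 carries three groups besides its hydrogen: a methoxy-substituted phenyl ring, the vinyl group made of C5 and C7, and the oxygen O4. That oxygen is bonded to C8, and C8 is triply bonded to the terminal nitrogen N2.

What has to happen to reach `COc1cccc(/[CH:3]=[CH:5]/[CH2:7][N:2]=[C:8]=[O:4])c1`? N2-C7 forms, so the nitrogen ends up on the former vinyl terminus. O4-C3 breaks. C3-C5 rises to a double bond, now next to the phenyl ring, and C5-C7 drops to a single bond. C8-O4 rises to a double bond, while the triple bond N2-C8 becomes a double one.

Which shape does this give the saddle point? The reacting atoms N2, C8, O4, C3, C5 and C7 form a ring of six atoms there. The saddle point and the minima on both sides were optimised at B3LYP-D3(BJ)/def2-SVP, and every further level is a single point on those geometries.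

How high is the barrier, and how is it counted? Throughout, barriers are counted from the reactant at its lowest located minimum; unless something else is named they are given in electronic energy, in the gas phase, at B3LYP-D3(BJ)/def2-SVP. The geometry's own level yields a barrier of 10.3 kcal/mol in electronic energy above the reactant at its lowest located minimum at B3LYP-D3(BJ)/def2-SVP in the gas phase. For the balance of the two sides it yields a reaction energy in electronic energy between the separate, relaxed molecules of the two sides at B3LYP-D3(BJ)/def2-SVP in the gas phase that comes to -33.6 kcal/mol.

What does the dispersion term contribute? With that term left out the calculation finds a barrier of 10.9 kcal/mol in electronic energy above the reactant at its lowest located minimum at B3LYP/def2-SVP//B3LYP-D3(BJ)/def2-SVP in the gas phase. Put as a difference, at B3LYP-D3(BJ)/def2-SVP, in electronic energy, the D3(BJ) dispersion term moves the barrier, counted from the reactant at its lowest located minimum, by 0.6 kcal/mol, which counts as about the same.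

What comes out with the other basis set under the same functional? On the same geometries the result is a barrier of 8.9 kcal/mol in electronic energy above the reactant at its lowest located minimum at B3LYP-D3(BJ)/6-31G(d)//B3LYP-D3(BJ)/def2-SVP in the gas phase. Against the geometry's own level, in electronic energy in the gas phase, the change from B3LYP-D3(BJ)/def2-SVP to B3LYP-D3(BJ)/6-31G(d)//B3LYP-D3(BJ)/def2-SVP lowers the barrier, counted from the reactant at its lowest located minimum, by 1.5 kcal/mol.

Next come the two levels built on another functional. One of them shows a barrier of 17.4 kcal/mol in electronic energy above the reactant at its lowest located minimum at M06-2X/6-311+G(d,p)//B3LYP-D3(BJ)/def2-SVP in the gas phase, and in electronic energy in the gas phase, the change from B3LYP-D3(BJ)/def2-SVP to M06-2X/6-311+G(d,p)//B3LYP-D3(BJ)/def2-SVP raises the barrier, counted from the reactant at its lowest located minimum, by 7.1 kcal/mol. For its partner, in electronic energy in the gas phase, the change from B3LYP-D3(BJ)/def2-SVP to M06-2X/def2-TZVP//B3LYP-D3(BJ)/def2-SVP raises the barrier, counted from the reactant at its lowest located minimum, by 7.0 kcal/mol.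

And the remaining level? Computed there is a barrier of 15.7 kcal/mol in electronic energy above the reactant at its lowest located minimum at ωB97M-V/def2-TZVP//B3LYP-D3(BJ)/def2-SVP in the gas phase. Its reaction energy is a reaction energy in electronic energy between the separate, relaxed molecules of the two sides at ωB97M-V/def2-TZVP//B3LYP-D3(BJ)/def2-SVP in the gas phase that comes to -27.6 kcal/mol. Finally, in electronic energy in the gas phase, the change from B3LYP-D3(BJ)/def2-SVP to ωB97M-V/def2-TZVP//B3LYP-D3(BJ)/def2-SVP raises the barrier, counted from the reactant at its lowest located minimum, by 5.4 kcal/mol.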